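Student: When someone quotes "the barrier" of this reaction, which number is that?

Tutor: Start with the bonds in `C[c:9]1o[c:8](C)[cH:1][cH:2]1.C/[N:7]=[CH:6]/c1ccoc1>>C[C@:9]12O[C@:8](C)([CH:1]=[CH:2]1)[N:7](C)[C@@H:6]2c1ccoc1`. C9-C6 and C8-N7 are the two new bonds. C9 and C8 are the ring carbons that carry the methyl groups of `C[c:9]1[cH:2][cH:1][c:8](C)o1`, and C6 and N7 are the two ends of the double bond in `C/[N:7]=[CH:6]/c1ccoc1`. C6-N7 drops to a single bond, C9-C2 and C1-C8 each drop to a single bond, and C2-C1 rises to a double bond. As drawn, from left to right, this step is a hetero-Diels-Alder reaction of a diene with a heterodienophile. The transition state is endo, and the reacting atoms form a ring of six atoms there. That saddle point is one structure, yet several correct numbers can be quoted for it. How high is it, in which kind of energy, and above what?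

Unless something else is named, barriers are counted from the separated molecules and given in electronic energy, in the gas phase, at ωB97M-V/def2-TZVP//B3LYP-D3(BJ)/def2-SVP. The reference number for this step is a barrier of 30.4 kcal/mol at ωB97M-V/def2-TZVP//B3LYP-D3(BJ)/def2-SVP in the gas phase, in electronic energy, above the separated molecules.

Now go from one kind of energy to the next, starting from that bare electronic energy. Zero-point energy is the vibrational energy that a molecule keeps even in its lowest state. Counting it, the step has a barrier of 31.6 kcal/mol at ωB97M-V/def2-TZVP//B3LYP-D3(BJ)/def2-SVP in the gas phase, in electronic energy with zero-point energy, above the separated molecules. Enthalpy comes next, and there the step has a barrier of 30.8 kcal/mol at ωB97M-V/def2-TZVP//B3LYP-D3(BJ)/def2-SVP in the gas phase, in enthalpy, above the separated molecules. Free energy comes after that, and the harmonic treatment gives a barrier of 45.4 kcal/mol at ωB97M-V/def2-TZVP//B3LYP-D3(BJ)/def2-SVP in the gas phase, in free energy (harmonic, 1 atm), above the separated molecules. Passing to the low modes after Grimme, the step shows a barrier of 46.0 kcal/mol at ωB97M-V/def2-TZVP//B3LYP-D3(BJ)/def2-SVP in the gas phase, in free energy (low modes after Grimme, 1 atm), above the separated molecules. The last setting is the standard state. With the harmonic treatment the step then has a barrier of 43.5 kcal/mol at ωB97M-V/def2-TZVP//B3LYP-D3(BJ)/def2-SVP in the gas phase, in free energy (harmonic, 1 M), above the separated molecules. With the low modes after Grimme it has a barrier of 44.1 kcal/mol at ωB97M-V/def2-TZVP//B3LYP-D3(BJ)/def2-SVP in the gas phase, in free energy (low modes after Grimme, 1 M), above the separated molecules.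

Now the starting point of the count. All of these numbers start from the separated molecules. The two partners can also sit together as a complex. So one saddle point has two zeros, and the question is how far apart they lie. Counted from the complex of the two partners the barrier in electronic energy at B3LYP-D3(BJ)/def2-SVP in the gas phase is 6.9 kcal/mol higher than counted from the separated molecules. The depth of the complex is no sharp number here: in a double-zeta basis close partners borrow each other's basis functions, and that lowers both the complex and the transition state by a few kcal/mol against the separated molecules. The complex is the minimum at the reactant end of the path. Taking it as the zero, the step has a barrier of 35.8 kcal/mol at ωB97M-V/def2-TZVP//B3LYP-D3(BJ)/def2-SVP in the gas phase, in electronic energy, above the complex of the two partners. Free energy from this zero comes out as a barrier of 39.8 kcal/mol at ωB97M-V/def2-TZVP//B3LYP-D3(BJ)/def2-SVP in the gas phase, in free energy (harmonic, 1 M), above the complex of the two partners.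

Where does the step lead? The product is `CN1[C@H](c2ccoc2)[C@]2(C)C=C[C@@]1(C)O2`. The step has a reaction energy of 3.5 kcal/mol at ωB97M-V/def2-TZVP//B3LYP-D3(BJ)/def2-SVP in the gas phase, in electronic energy, between the minima at the two ends of the path. The path has a reaction energy of 10.7 kcal/mol at B3LYP-D3(BJ)/def2-SVP in the gas phase, in electronic energy, between the minima at the two ends of the path.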